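Student: How high is the barrier for moving the ethyl group in `C[CH2:2][CH:7]([C-:5]=[NH2+:1])C(=O)O` from one carbon to its neighbour, and what does the transition state look like?

The forecaster thought of an amino-substituted carbene on seeing the reactant. It reasoned that C5 would carry a lone pair and an empty orbital, and that the nitrogen lone pair would partly fill that orbital. Before going on with that reasoning, let us read the drawn structures ourselves. The labelled reaction is `C[CH2:2][CH:7](C(=O)O)[C-:5]=[NH2+:1]>>C[CH2:2]/[C:5](=[CH:7]\C(=O)O)[NH2:1]`. In the reactant C7 is bonded to the ethyl carbon C2, to the carboxylic acid group and to C5, and C5 is drawn with a negative formal charge beside a positively charged N1. In the product `C[CH2:2]/[C:5]([NH2:1])=[CH:7]\C(=O)O` the ethyl carbon C2 is bonded to C5. So C2-C7 breaks and C2-C5 forms. C5-C7 rises to a double bond and C5-N1 drops to a single bond. The three reacting carbons C2, C5 and C7 make a ring of three atoms at the saddle point.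

Now the rest of the reasoning. The forecaster argued that the amino group would make C5 a poor acceptor for the migrating ethyl group, so the shift should cost more than at a carbene lacking such help. The forecaster thought that an alkyl group would migrate less readily than hydrogen, because the bridged arrangement should demand more distortion. Against this, it reasoned that the carboxylic acid group could spread out negative charge building on C7, and that the neutral conjugated product should lie well below the reactant. Weighing these, the forecaster guessed a barrier that could be surmounted. On the geometry, the forecaster pictured a bridged triangle. It reasoned that the stability of the product should bring the bridging about before the old bond had stretched much, and that the new bond would still be long. The transition state was therefore expected to be early.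

What does the calculation give for the triangle? At the saddle point it finds 2.09 Å for C2-C7 and 1.99 Å for C2-C5 at the transition state. A word on the quantities that come next: the bond orders are of Wiberg's kind, in the IAO basis and the charges are IAO charges, at B3LYP-D3(BJ)/def2-SVP on the data set's geometries. The calculation gives C2-C7 with a bond order of 0.44 at the transition state and C2-C5 with a bond order of 0.45. On how much each has changed: C2-C7 has made 55% of its change in bond order, and C2-C5 has made 43% of its change in bond order. For the pair, the two forming and breaking bonds have made 49% of their change in bond order on average. The two bonds that only change in order show up as C5-N1 with a bond order of 1.35 and C5-C7 with a bond order of 1.39. The three ring carbons carry, by the calculation, a charge of -0.17 e on C2, a charge of -0.12 e on C5 and a charge of -0.16 e on C7.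

Now your question about the height, which needs a convention: unless something else is named, an energy here is an electronic energy at B3LYP-D3/TZVP in the gas phase, and a barrier is counted from the reactant as the data set optimised it on its own. The RGD1 data set reports no path followed from this saddle point at a DFT level; it assigned the saddle point to this reaction with a trained classifier; the energies, at B3LYP-D3/TZVP, are the set's own, and the bond orders and charges are ours, at B3LYP-D3(BJ)/def2-SVP on the set's geometries. The data set lists this step in the opposite direction: the side told here as the reactant is the one that it lists as the product, and the barrier told here is counted from the data set's own energies of the saddle point and of that side. For the migration the calculation gives a 45.5 kcal/mol barrier in electronic energy at B3LYP-D3/TZVP in the gas phase (above the reactant as the data set optimised it on its own). For the balance between the two sides it gives a -42.6 kcal/mol reaction energy in electronic energy at B3LYP-D3/TZVP in the gas phase (between the molecules of the two sides, each as the data set optimised it on its own). The way back has, by the calculation, an 88.1 kcal/mol reverse barrier in electronic energy at B3LYP-D3/TZVP in the gas phase (above the product as the data set optimised it on its own).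

That leaves the verdicts, item by item. On the barrier: the blind forecast of 31.0 kcal/mol for the barrier in electronic energy at B3LYP-D3/TZVP in the gas phase (above the reactant as the data set optimised it on its own) lies 14.5 kcal/mol under the calculated value. On the breaking bond: the blind forecast of 1.92 Å for C2-C7 at the transition state is 0.17 Å shorter than the calculated value. On the forming bond: the forecast of 2.20 Å for C2-C5 is 0.21 Å longer than the calculated value. On the position of the saddle point: the blind forecast that the transition state would be early does not hold: the saddle point is central.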